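Student: In this step, which bonds change between which atoms, and what should I allow for on the barrier of a next step of the same kind?

Tutor: Read the groups off the drawing, `C[C:8]#[N+:4][N-:9][C:6](CC#N)=[CH2:3]>>C[C:8]1=[N:4][N:9]=[C:6](CC#N)[CH2:3]1`: a methyl group sits on C8, a cyanomethyl group sits on C6, and C3 is a methylene end bearing two hydrogens. The cyano group of that substituent stands one carbon away from C6. The step drawn here, read from left to right, is a 1,5-electrocyclisation of an N-vinyl nitrile imine.

Take the reactant along its open chain, which runs C8, N4, N9, C6, C3. C8 is triply bonded to N4, and N4 bears the formal positive charge. N9 bears the formal negative charge and is singly bonded to N4 on one side and to C6 on the other. C6 is doubly bonded to C3, and that double bond is the vinyl part of the molecule. The two formal charges cancel, and the molecule is neutral overall.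

The two ends of the chain, C8 and C3, are the atoms that join: C8-C3 forms as a new carbon-carbon bond. C8-N4 drops from a triple to a double bond. C6-C3 drops to a single bond. N9-C6 rises to a double bond. N9-N4 is drawn as a single bond on both sides of the arrow.

The product, `C[C:8]1=[N:4][N:9]=[C:6](CC#N)[CH2:3]1`, is a five-membered ring closed by the new C8-C3 bond, and it carries zero formal charge on every atom. C8 now bears the methyl group, C6 keeps the cyanomethyl group, and C3 is a ring methylene between C6 and C8 with its two hydrogens.

Geometries from B3LYP-D3(BJ)/def2-SVP; on them electronic energies in the gas phase, barriers from the reactant at its lowest located minimum. -1.3 kcal/mol: by so much this step's barrier moves from B3LYP/def2-SVP, 20.4 kcal/mol, to B3LYP-D3(BJ)/def2-SVP, 19.1 kcal/mol. Its class, 100 steps computed alike, has a median of -1.5 kcal/mol for that change, with eight of ten from -2.0 kcal/mol to -0.7 kcal/mol: this step lies inside that span. A next step of this class computed alike: its barrier at B3LYP/def2-SVP plus the class's median, give or take 0.8 kcal/mol, is what to expect at B3LYP-D3(BJ)/def2-SVP: it held in eight of ten or more of these steps. For this step too the sum came within the allowance: 18.9 kcal/mol, 0.2 kcal/mol from its barrier at B3LYP-D3(BJ)/def2-SVP; taken as it is, the barrier at B3LYP/def2-SVP misses that at B3LYP-D3(BJ)/def2-SVP by 1.3 kcal/mol; this step is itself among the 100 steps counted.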